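Look first at what hangs on the reacting atoms in `[CH:1]#[N+:2][NH-:4].COB(OC)[CH:9]=[CH2:5]>>COB(OC)[C@@H:9]1[NH:4][N:2]=[CH:1][CH2:5]1`. The left-hand molecule on the first side is a three-atom chain: C1 at one end carries one hydrogen, N4 at the other end carries one hydrogen, and N2 stands between them. N2 bears a positive formal charge and N4 a negative one. Its partner is an alkene. C9 of that alkene bears one hydrogen and a boron atom, and the boron carries two methoxy groups. C5, at the other end of the double bond, is a methylene end.

As drawn, from left to right, this step is a 1,3-dipolar cycloaddition of a nitrile imine to an alkene.

The product is an uncharged five-membered ring made of C9, N4, N2, C1 and C5. C1-C5 is a new bond, joining the carbon end of the chain to the methylene end of the alkene. N4-C9 is the other new bond, and it puts the nitrogen on the carbon that holds the boron. C5-C9 drops to a single bond. C1-N2, drawn triple in the chain, is drawn double in the ring. No atom leaves its partner in this drawing. C9 is drawn as a stereocentre, with the boron group, one hydrogen, N4 and C5 around it.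

The energies are electronic, in the gas phase; the geometries come from B3LYP-D3(BJ)/def2-SVP and stay the same at both levels; each reaction energy is taken between the separate, relaxed molecules of the two sides. From B3LYP-D3(BJ)/def2-SVP to B3LYP-D3(BJ)/def2-TZVP this step's reaction energy goes from -61.3 kcal/mol to -55.0 kcal/mol; that is a shift of +6.3 kcal/mol. Over 323 counted steps of this class, the same change of level shifts the reaction energy by +6.8 kcal/mol in the median, by +5.8 kcal/mol to +9.1 kcal/mol in eight of ten; among those counted, this step lies inside that span. Given a further step of the class, its reaction energy at B3LYP-D3(BJ)/def2-SVP plus 6.8 kcal/mol stands for the one at B3LYP-D3(BJ)/def2-TZVP, allowing 2.3 kcal/mol (how far the span above reaches from its median); the margin is on the shift between the two levels alone, not on how accurate either level is. Applied to this step, the rule turns -61.3 kcal/mol into -54.5 kcal/mol (plus 6.8 kcal/mol), against -55.0 kcal/mol at B3LYP-D3(BJ)/def2-TZVP; 0.5 kcal/mol apart, inside the margin. This step's reaction energy is better taken from ωB97M-V/def2-TZVP, which on the same geometries gives -65.6 kcal/mol.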